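`F[C:1](=[CH2:7])[CH:6]=[O:3].CCO[CH:9]=[CH2:4]`

Which atoms take part, and how are they joined when the bonds change? At the saddle point the reacting atoms C7, C1, C6, O3, C4 and C9 form a ring of six atoms, in the exo arrangement. Four of them come from `F[C:1](=[CH2:7])[CH:6]=[O:3]`, where C7 is the methylene end, C1 bears the fluorine, and C6 and O3 make up the aldehyde group. The other two come from `CCO[CH:9]=[CH2:4]`, where C9 bears the ethoxy group and C4 is the methylene end.

What has to change to reach `CCO[C@@H:9]1[CH2:7][C:1](F)=[CH:6][O:3][CH2:4]1`? C7-C9 forms and O3-C4 forms. C7-C1 drops to a single bond, C6-O3 drops to a single bond, and C9-C4 drops to a single bond. C1-C6 rises to a double bond. That is all the drawn structures can tell. They are silent on the height of the barrier.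

How high is it, then, and by whose count? A barrier is a number at some level, and before any number the convention has to be known: energies are given in electronic energy at B3LYP-D3(BJ)/def2-SVP in the gas phase, unless something else is named, and a barrier is counted from the separated molecules. The saddle point and the minima on both sides were optimised at that level, and every other level here is a single point on those geometries. For the geometry's own level the answer is a barrier in electronic energy above the separated molecules at B3LYP-D3(BJ)/def2-SVP in the gas phase that comes to 26.8 kcal/mol.

What does the same saddle point cost once the dispersion term is left out? The calculation finds a barrier in electronic energy above the separated molecules at B3LYP/def2-SVP//B3LYP-D3(BJ)/def2-SVP in the gas phase that comes to 34.7 kcal/mol. And with the other basis set under that name? There one reads a barrier in electronic energy above the separated molecules at B3LYP/6-31G(d)//B3LYP-D3(BJ)/def2-SVP in the gas phase that comes to 33.5 kcal/mol. What do the two remaining levels say? One of them yields a barrier in electronic energy above the separated molecules at M06-2X/6-311+G(d,p)//B3LYP-D3(BJ)/def2-SVP in the gas phase that comes to 32.1 kcal/mol. The second returns a barrier in electronic energy above the separated molecules at ωB97X-D/6-311+G(d,p)//B3LYP-D3(BJ)/def2-SVP in the gas phase that comes to 33.7 kcal/mol.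

What does the step release? At the geometry's own level the computed answer is a reaction energy in electronic energy between the separate, relaxed molecules of the two sides at B3LYP-D3(BJ)/def2-SVP in the gas phase that comes to -25.4 kcal/mol. Next to it stands a reaction energy in electronic energy between the separate, relaxed molecules of the two sides at B3LYP/def2-SVP//B3LYP-D3(BJ)/def2-SVP in the gas phase that comes to -20.0 kcal/mol. Then comes a reaction energy in electronic energy between the separate, relaxed molecules of the two sides at B3LYP/6-31G(d)//B3LYP-D3(BJ)/def2-SVP in the gas phase that comes to -20.1 kcal/mol. The fourth entry is a reaction energy in electronic energy between the separate, relaxed molecules of the two sides at M06-2X/6-311+G(d,p)//B3LYP-D3(BJ)/def2-SVP in the gas phase that comes to -27.2 kcal/mol. The fifth is a reaction energy in electronic energy between the separate, relaxed molecules of the two sides at ωB97X-D/6-311+G(d,p)//B3LYP-D3(BJ)/def2-SVP in the gas phase that comes to -25.2 kcal/mol.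

How far does each barrier stand from that of the geometry's own level? As for the dispersion term, at B3LYP-D3(BJ)/def2-SVP, in electronic energy, the D3(BJ) dispersion term lowers the barrier, counted from the separated molecules, by 7.9 kcal/mol. In electronic energy in the gas phase, the change from B3LYP-D3(BJ)/def2-SVP to B3LYP/6-31G(d)//B3LYP-D3(BJ)/def2-SVP raises the barrier, counted from the separated molecules, by 6.6 kcal/mol. In electronic energy in the gas phase, the change from B3LYP-D3(BJ)/def2-SVP to M06-2X/6-311+G(d,p)//B3LYP-D3(BJ)/def2-SVP raises the barrier, counted from the separated molecules, by 5.2 kcal/mol. In electronic energy in the gas phase, the change from B3LYP-D3(BJ)/def2-SVP to ωB97X-D/6-311+G(d,p)//B3LYP-D3(BJ)/def2-SVP raises the barrier, counted from the separated molecules, by 6.9 kcal/mol.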